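Start with what the drawing shows, and trust only that: `O=C1CC[N+:3](=[CH2:9])[N-:2]1.C1CC([CH:7]=[CH2:1])C1>>O=C1CC[N:3]2[CH2:9][CH2:1][C@H:7](C3CCC3)[N:2]12`. N2 carries the formal negative charge and sits next to the carbonyl carbon of the ring. N3 carries the formal positive charge; it is bonded to N2 and to a ring methylene group, and a double bond joins it to C9, a methylene end outside the ring. The left-hand ring counts five atoms. In the other molecule, C7 bears the cyclobutyl group, whose ring counts four atoms, and a double bond joins C7 to C1, a second methylene end.

As drawn, from left to right, this step is a 1,3-dipolar cycloaddition of an azomethine imine to an alkene.

Two bonds form as drawn: C9-C1 and N2-C7. C9-N3 drops to a single bond, and so does C1-C7. The cyclobutyl group stands on C7, so in the drawn product it sits on the carbon bonded to N2, and the methylene end C1 is bonded to C9. The new ring of the product contains N2, N3, C9, C1 and C7.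

That much the drawing supports; distances and energies must come from the calculation. Unless something else is named, an energy here is an electronic energy at B3LYP-D3(BJ)/def2-SVP in the gas phase and a barrier is counted from the complex of the two partners. By bond order is meant the Wiberg bond order in the IAO basis, by charge the IAO charge.

A sceptic looks at four atoms: C9, C1, N2 and C7. How far from C1 does C9 stand, and how far from C7 does N2, at the opening of the stretch? Once 2% of the stretch of the path in which the bonds change lies behind, the electronic energy at B3LYP-D3(BJ)/def2-SVP in the gas phase has come to 3.4 kcal/mol above the complex of the two partners; C9-C1 measures 2.77 Å (bond order 0.06), N2-C7 measures 2.71 Å (0.05).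

Where does the transition state lie on the way to C9-C1 and N2-C7? The transition state lies at 41% of the stretch of the path in which the bonds change. How far have the bond changes at C9 and C7 come there? Judged by how far the bond changes have come at the transition state, 34% on average (under 40% early, over 60% late), the transition state is early; the per cent of the stretch says where it lies on the way, which is another measure. Along the path the bonds change in one stage.

How high does the climb to the transition state at C9 and C7 go? The computed climb is a barrier that comes to 11.1 kcal/mol above the complex of the two partners, in electronic energy at B3LYP-D3(BJ)/def2-SVP in the gas phase. Beside it stands a barrier that comes to 15.1 kcal/mol above the complex of the two partners, in electronic energy at ωB97M-V/def2-TZVP//B3LYP-D3(BJ)/def2-SVP in the gas phase.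

What do C9-C1 and N2-C7 measure further along, and what is the energy there? Once 76% of the stretch of the path in which the bonds change lies behind, the electronic energy at B3LYP-D3(BJ)/def2-SVP in the gas phase has come to 7.2 kcal/mol below the complex of the two partners; C9-C1 measures 1.60 Å (bond order 0.93), N2-C7 measures 1.98 Å (0.64).

The path goes on beyond the point at 76% of that stretch: the energy there is still 29.5 kcal/mol above the minimum at the product end of the path. For the step as a whole, the calculation gives a reaction energy of -36.7 kcal/mol between the minima at the two ends of the path, in electronic energy at B3LYP-D3(BJ)/def2-SVP in the gas phase.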